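Student: In `FC[CH:6]=[O+:7][BH3-:1]>>FC[CH2:6][O:7][BH2:1]`, how high is the barrier, and how far along are the bonds at the transition state?

Tutor: Let us begin with the forecaster. It could see the drawn structures, the level, the medium and the bonds that change, but it could see no number of the calculation. So we start where it started, with the drawing.

On the left, B1 is bonded to O7 and carries H1 among its hydrogens. O7 has a double bond to C6 and a positive formal charge, and B1 has a negative formal charge. C6 carries one hydrogen and the fluoromethyl group. On the right, the former H1 sits on C6, and O7 and B1 are both neutral. The H1-C6 bond forms, the B1-H1 bond breaks, and C6-O7 drops to a single bond.

The step drawn here, read from left to right, is a hydride shift from boron to carbon in the Lewis adduct of a borane and a carbonyl compound.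

From these structures one would expect a strongly downhill step. The forecaster reasoned that a carbon-hydrogen bond and a strong boron-oxygen bond would replace a boron-hydrogen bond and a carbon-oxygen pi bond. It reasoned that the fluoromethyl group should pull electron density out of the carbonyl and that coordination to boron should polarise it toward oxygen. The forecaster thought the negatively charged boron would be a willing donor. The main cost was expected to come from the cyclic arrangement that H1 would have to cross. The forecaster pictured the rest as a short hop along a pre-organised geometry. The forecaster concluded that these features would make the climb an easy one. The forecaster reasoned that so strongly downhill a step should reach its transition state early. At that point B1-H1 would be stretched only somewhat from its normal length, and H1-C6 would still be long.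

Now let us take these points one at a time, with the calculation in hand. Look at the bond that must break. Along the path the calculation has B1-H1 measuring 1.22 Å at the reactant end of the path and then B1-H1 measuring 1.24 Å at the transition state. The forecast of 1.33 Å for B1-H1 was 0.09 Å too long, which counts as a hit.

Next, the bond that must form. The optimised structures carry H1-C6 measuring 1.10 Å at the product end of the path and H1-C6 measuring 2.09 Å at the transition state. The forecast of 1.45 Å for H1-C6 was 0.64 Å too short.

Distances leave your second question open, so we turn to the bonds themselves. Bond orders are Wiberg bond orders in the IAO basis and charges are IAO charges, at B3LYP-D3(BJ)/def2-SVP. The saddle-point structure carries an H1-C6 bond order of 0.06 at the transition state and a B1-H1 bond order of 0.88. The two bonds at O7 stand at a C6-O7 bond order of 1.55 and a B1-O7 bond order of 0.54. Progress puts this on a common scale: H1-C6 stands at 6% of its change in bond order, and B1-H1 stands at 11% of its change in bond order. The two forming and breaking bonds have made 9% of their change in bond order on average. The structure also has a synchronicity of 0.75 at the transition state. At the transition state, B1-H1 and H1-C6 are about equally far along. The path has a single stage. The blind forecast that the transition state would be early holds: the saddle point is early.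

That leaves your first question, the energy. Energies are given in free energy (harmonic, 1 M) at ωB97M-V/def2-TZVP//B3LYP-D3(BJ)/def2-SVP in the gas phase, unless something else is named, and a barrier is counted from the reactant at its lowest located minimum. For the step as a whole, the calculation arrives at a reaction energy of -39.3 kcal/mol in free energy (harmonic, 1 M) between the separate, relaxed molecules of the two sides at ωB97M-V/def2-TZVP//B3LYP-D3(BJ)/def2-SVP in the gas phase.

You may also ask what a surrounding medium does to the climb. Going from the gas phase to the SMD (solvation model based on density) continuum model of acetonitrile at B3LYP-D3(BJ)/def2-SVP, in electronic energy, raises the barrier, counted from the reactant at its lowest located minimum, by 2.1 kcal/mol. Going from the gas phase to the SMD (solvation model based on density) continuum model of toluene at B3LYP-D3(BJ)/def2-SVP, in electronic energy, moves the barrier, counted from the reactant at its lowest located minimum, by 0.7 kcal/mol, which counts as about the same.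

Finally, here is the climb itself across the functionals. On the geometries optimised at B3LYP-D3(BJ)/def2-SVP, the saddle point's and those of the minima on both sides, the barrier in free energy (harmonic, 1 M) above the reactant at its lowest located minimum in the gas phase comes to 14.6 kcal/mol at B3LYP-D3(BJ)/def2-SVP, 14.6 kcal/mol at M06-2X/6-31G(d), 12.4 kcal/mol at PBE0-D3(BJ)/def2-TZVP, 13.3 kcal/mol at ωB97X-D/6-311+G(d,p) and 13.1 kcal/mol at ωB97M-V/def2-TZVP. The blind forecast of 7.0 kcal/mol for the barrier in free energy (harmonic, 1 M) above the reactant at its lowest located minimum at ωB97M-V/def2-TZVP//B3LYP-D3(BJ)/def2-SVP in the gas phase was 6.1 kcal/mol too low.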